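Which bonds have to be made and broken in `C[C@@:3]12[C@@H](CC#N)C[C@@H:2]([CH:6]=[N:5]1)[N:4]=[N:1]2>>C[C:3]1=[N:5][CH:6]=[CH:2]C[C@@H]1CC#N.[N:4]#[N:1]`? C3-N1 and N4-C2 break. No pair of atoms that stood apart becomes bonded, and what is made comes as a change of order in bonds already present. C3-N5 rises to a double bond, C2-C6 rises to a double bond, and N1-N4 rises to a triple bond. C6-N5 drops to a single bond.

Where do these atoms stand in the reactant? C3 and C2 are the bridgeheads of a bicycle, with three bridges of two atoms each between them. One bridge is N1 and N4, joined by a double bond. Another is N5 and C6, also joined by a double bond. The third is all carbon: a methylene on C2 and, on C3, a methine that carries the cyanomethyl group. C3 also bears the methyl group.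

How do the changes lie relative to each other? C3, N1, N4, C2, C6 and N5 make up a six-membered ring of the reactant, and each of the six bonds around that ring is on the list of bonds that change.

What leaves? The bridge of N1 and N4 has C3 and C2 as its sole links to the rest of the molecule, and C3-N1 and N4-C2 are those links. It departs as a nitrogen molecule.

What remains? One six-membered ring of C3, N5, C6, C2, the methylene and the methine. Its double bonds are C3-N5 and C2-C6, with C6-N5 as the single bond between them, so these four atoms form a conjugated chain. The reactant has three stereocentres: C3, C2 and the methine. In the product C3 and C2 are double-bond carbons, and the methine is the one stereocentre left, with its cyanomethyl group untouched.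

How high is the barrier of this step?

Each number in a solvent rests on single points at the gas-phase geometries, in electronic energy at B3LYP-D3(BJ)/def2-SVP, and is set against the gas phase; the barrier is counted from the minimum at the reactant end of the path; up to 0.5 kcal/mol counts as about the same.

The calculation finds a barrier of 7.2 kcal/mol in the gas phase for this step.

Acetonitrile raises the barrier by 1.7 kcal/mol in the conductor-like model and raises it by 2.2 kcal/mol in SMD.

Toluene raises the barrier by 0.9 kcal/mol in the conductor-like model and raises it by 1.1 kcal/mol in SMD.

Of the two solvents in the conductor-like model, acetonitrile gives the higher barrier, by 0.8 kcal/mol.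

The charges are IAO charges.

The labelled atoms as drawn are the bridgeheads C3 and C2, N1 and N4 of the nitrogen bridge, and N5 and C6 of the other bridge, and the bonds that change at them are C3-N1, N4-C2, C3-N5, N1-N4, C2-C6 and C6-N5.

The labelled atoms bear about as much charge, whatever its sign, at the transition state as at the reactant end of the path.

Take 100 steps computed alike whose labelled atoms bear about as much charge, signs aside, at the transition state: acetonitrile in the conductor-like model lowers the barrier in 48 of them, leaves it about the same in 35 and raises it in 17; this step is among the 17 with the higher barrier; in SMD acetonitrile raises this step's barrier.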